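Before trusting any claim about this step, look at what is drawn: `c1c(cccc1)C(=O)OCc1[c:6]c(OC[CH:3]=[CH2:9])ccc1O>>O(Cc1[c:6]2[CH2:9][CH:3]COc2ccc1O)C(c1ccccc1)=O`. C6 is a ring carbon that bears the unpaired electron and no hydrogen. One ring neighbour of C6 carries the ether oxygen of the allyl group, and the other carries the methylene of the benzoate ester. C9 is the terminal methylene of the allyl group, and C3 is its neighbour, which is joined to the methylene on the ether oxygen. What must change? C9-C6 forms, and C9-C3 turns into a single bond, which leaves the unpaired electron on C3 in the product. What happens here is a closure of a six-membered ring by an aryl radical at an allyl group.

What could be said from these structures alone? The forecaster reasoned that aryl radicals are very reactive. It reasoned that exchanging an alkene pi bond for a strong new carbon-carbon bond should leave a small intrinsic barrier and an early transition state. The forecaster judged that bending the tether to reach the far alkene carbon would be the main penalty. It expected the barrier to exceed that of a simple intermolecular aryl addition to an alkene. The forecaster expected a long forming bond, slightly compressed by the ring constraint.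

Those are arguments, so what has to be known first is the geometry of the saddle point. The optimised transition state has C9-C6 measuring 2.31 Å at the saddle point and a C9-C3 distance of 1.35 Å in the transition state. On the forming bond, the guess of 2.27 Å for C9-C6 is 0.04 Å shorter than the calculated value. What yardsticks do the two sides offer? The alkene bond of the reactant shows a C9-C3 distance of 1.32 Å at the path's reactant end. The product has a C9-C3 separation of 1.48 Å at the end of the path and a C9-C6 distance of 1.51 Å at the end of the path.

Lengths alone give no height, so an energy has to come in. Counting starts at the starting minimum, with gas-phase electronic energy. The source of energies and geometries is a neural network potential, OrbMol v2. How high is the climb? The computation returns a barrier that comes to 6.9 kcal/mol. The blind guess of 8.0 kcal/mol for the barrier lies 1.1 kcal/mol over the calculated value. And where does the step finish? The two sides are separated by a reaction energy that comes to -37.7 kcal/mol from start to end of the path. The path started from one starting conformer. The potential approximates ωB97M-V with def2-TZVPD.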